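Which bonds have to be made and broken in `CN(C)C(=O)c1ccc([N:4]2[CH2:3][C:7]2(C#N)C#N)cc1>>CN(C)C(=O)c1ccc([N+:4](=[CH2:3])[C-:7](C#N)C#N)cc1`, and how high is the barrier of this step?

The bond to break is C7-C3, and the bond to build up is N4-C3, which rises to a double bond. The step drawn here, read from left to right, is a ring opening of an aziridine to an azomethine ylide.

Let us take the reactant apart, atom by atom, as it is drawn. Its three-membered ring holds N4, C3 and C7. N4 is the ring nitrogen, and it has three bonds: one to C3, one to C7 and one to a benzene ring. That benzene ring is substituted at two opposite positions: N4 stands on one carbon, and on the carbon across from it stands a dimethylamide group, a carbonyl carbon that also carries a nitrogen with two methyl groups. C3 is the methylene end of the ring: it bears two hydrogens beside its bonds to N4 and C7. C7 is the other ring carbon, and it bears two cyano groups and no hydrogen. The benzene ring, the dimethylamide group and the cyano groups carry no labels in the drawing, and their bonds are the same on both sides of the arrow.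

Now the product. The three-membered ring is open, and C3, N4 and C7 form an open chain with N4 in the middle. What is new is the double bond N4-C3, a formal positive charge on N4 and a formal negative charge on C7, which still bears both cyano groups.

Counted from the reactant at its lowest located minimum: electronic energies, gas phase, geometries from B3LYP-D3(BJ)/def2-SVP throughout. From B3LYP-D3(BJ)/def2-SVP to ωB97M-V/def2-TZVP this step's barrier goes from 24.7 kcal/mol to 32.9 kcal/mol: by +8.2 kcal/mol. Its class, 57 steps computed alike, has a median of +8.1 kcal/mol for that change, with eight of ten from +7.3 kcal/mol to +8.3 kcal/mol: this step lies inside that span. The barrier at B3LYP-D3(BJ)/def2-SVP with the class's median added came within 0.8 kcal/mol of the barrier at ωB97M-V/def2-TZVP in eight of ten or more of these steps: allow for as much on a next step of the class. Held against this step: the sum, 32.8 kcal/mol, lies 0.1 kcal/mol from the barrier at ωB97M-V/def2-TZVP, 32.9 kcal/mol: inside the allowance.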